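Take the step `C=CC[N:7]=[N+:6]=[N-:5].C[C:1](C(=O)C(F)(F)F)=[CH2:3]>>C=CC[N:7]1[N:6]=[N:5][C@@:1](C)(C(=O)C(F)(F)F)[CH2:3]1` and begin with the bonds. Two bonds have to be made: N7-C3 and N5-C1. Nothing is drawn as broken outright, yet look at C3-C1 and N7-N6: each drops to a single bond.

The step drawn here, read from left to right, is a 1,3-dipolar cycloaddition of an azide to an alkene.

Now read the partners with me. The azide `C=CC[N:7]=[N+:6]=[N-:5]` carries its allyl group on N7; N6 stands in the middle of the nitrogen chain, and N5 stands at its open end. The alkene `C[C:1](C(=O)C(F)(F)F)=[CH2:3]` has a methylene end, C3, and a substituted end, C1, which bears a methyl group and a trifluoroacetyl group.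

Read the product `C=CC[N:7]1[N:6]=[N:5][C@@:1](C)(C(=O)C(F)(F)F)[CH2:3]1` and you see where each atom ends up: N7 is bonded to C3, N5 is bonded to C1, and N6 stands between N7 and N5. The ring holds five atoms: N7, N6, N5, C1 and C3. You will also notice that N6-N5 is drawn double on both sides of the arrow, and that the double bond of the allyl group is drawn alike on both sides. Keep those five labels in mind as you walk the path.

Two conventions come in here. The bond orders are of Wiberg's kind, in the IAO basis and the charges are IAO charges. Unless something else is named, an energy here is an electronic energy at B3LYP-D3(BJ)/def2-SVP in the gas phase, and a barrier is counted from the complex of the two partners.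

Where does the transition state lie? The transition state comes at 42% of the stretch of the path in which the bonds change. Look there at N7-C3 and N5-C1: at 42% of the stretch of the path in which the bonds change the electronic energy at B3LYP-D3(BJ)/def2-SVP in the gas phase is 13.2 kcal/mol above the complex of the two partners, with N7-C3 at 1.99 Å (bond order 0.42), N5-C1 at 2.37 Å (0.24). How far have the two forming bonds come at that point? The two forming bonds have made 34% of their change in bond order at the transition state, on average: by that measure (under 40% early, over 60% late) it is early; where it lies on the way, in per cent of the stretch, is another measure. And how high is the barrier? The computed climb comes out as a barrier of 13.2 kcal/mol in electronic energy above the complex of the two partners at B3LYP-D3(BJ)/def2-SVP in the gas phase. Beside it stands a barrier of 17.6 kcal/mol in electronic energy above the complex of the two partners at ωB97M-V/def2-TZVP//B3LYP-D3(BJ)/def2-SVP in the gas phase.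

At the transition state the reacting atoms form a ring of five atoms, and the arrangement is s-cis: the non-reacting carbonyl group on C1 has its oxygen on the same side of its bond to C1 as the double bond C3-C1. Along the path the bonds change in one stage.

What do N7-C3 and N5-C1 look like as the path runs on? At 75% of the stretch of the path in which the bonds change the electronic energy at B3LYP-D3(BJ)/def2-SVP in the gas phase is 2.0 kcal/mol below the complex of the two partners, with N7-C3 at 1.57 Å (bond order 0.87), N5-C1 at 2.03 Å (0.59). The point at 75% of that stretch is not the path's end: its energy stands 17.9 kcal/mol above the minimum at the product end of the path. The calculation gives a -19.9 kcal/mol reaction energy in electronic energy between the minima at the two ends of the path at B3LYP-D3(BJ)/def2-SVP in the gas phase.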